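`C/[N+:6]([CH2-:4])=[CH:2]/[C:8](C)=O.O=[N+]([O-])[CH:1]=[CH2:9]>>C[N:6]1[CH2:4][CH2:9][C@@H:1]([N+](=O)[O-])[C@H:2]1[C:8](C)=O`

`C/[N+:6]([CH2-:4])=[CH:2]/[C:8](C)=O.C[CH:1]=[CH2:9]>>C[N:6]1[CH2:4][CH2:9][C@@H:1](C)[C@H:2]1[C:8](C)=O`

Taken from left to right as drawn, each of the two reactions is a 1,3-dipolar cycloaddition of an azomethine ylide to an alkene.

One group changes between these two drawings: the nitro member carries a nitro group on C1 of the alkene, and the methyl member carries a methyl group on that same carbon. On the left-hand side of each reaction stand two separate molecules: the azomethine ylide, with its negative charge drawn on the methylene carbon C4 and its positive charge on N6, and the alkene, with C1 double-bonded to the terminal carbon C9. On the right-hand side stands one molecule, a five-membered ring made of N6, C4, C9, C1 and C2. Two bonds are new there: C2-C1 forms, and C4-C9 forms. C1-C9 drops to a single bond. N6 gives up its double bond to C2 and keeps a single one, and both drawn charges of the ylide are gone. No bond breaks outright. The changed group sits directly on C1, an atom that takes part in a new bond, on both sides: on the left on a carbon of the double bond, on the right on a ring carbon next to C2 and C9.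

The four numbers rest on the structures optimised at B3LYP-D3(BJ)/def2-SVP, on which the harmonic frequencies are computed at the same level; lower means further towards the negative; at 1.0 kcal/mol or less apart, two reaction energies are too close to call; what is compared throughout is the reaction energy at B3LYP-D3(BJ)/def2-SVP in the gas phase; either member's reaction energy is a difference between the separate, relaxed molecules of the two sides: right-hand side less left-hand side; free energy is meant at 298.15 K, with each molecule as an ideal gas at 1 atm; a product that is one molecule has less free motion than the two reactants had, and only the free energy counts that loss of entropy.

In electronic energy the nitro member shows a reaction energy of -53.0 kcal/mol, the methyl member one of -50.8 kcal/mol; the difference comes to 2.2 kcal/mol, and the lower value belongs to the nitro member.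

For the reaction energy in free energy the calculation returns -34.4 kcal/mol for the nitro member and -32.5 kcal/mol for the methyl member: the nitro member is lower in reaction energy by 1.9 kcal/mol.

The methyl member's reaction energy less the nitro member's equals the energy of an exchange on paper, in which the methyl member's reaction runs forwards and the nitro member's backwards.

From electronic energy to free energy, +18.6 kcal/mol is the shift of the nitro member's reaction energy and +18.3 kcal/mol that of the methyl member's; that takes the difference from +2.2 kcal/mol to +1.9 kcal/mol: a change of 0.3 kcal/mol.

In this class, where 603 pairs of 487 reactions are counted, a reaction energy shifts by 18.6 kcal/mol in the median, a difference by 0.6 kcal/mol (sizes only); eight in ten differences change by 1.2 kcal/mol at most; 488 pairs can be ranked in electronic energy, and in free energy the ranking is unchanged in 455, reversed in none and lost, as too close, in 33; the pairs counted for the class include this pair.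

On a further pair from this class, the difference in electronic energy serves as the estimate in free energy, to within 1.2 kcal/mol eight times out of ten; in 455 of the 488 ranked pairs the lower member stays the same; for a single reaction energy the median shift is 18.6 kcal/mol: at least twice a difference's 0.6 kcal/mol; what is measured is the change of the kind of energy, not the error of the harmonic treatment.

This pair: a change of 0.3 kcal/mol in the difference, within the 1.2 kcal/mol that covers eight pairs in ten; and the nitro member keeps the lower reaction energy from electronic energy to free energy.

How often such an estimate holds was counted on some computed cases of the class; for further cases it may hold less often.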